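`[N-:6]=[N+:2]=[O:1].COC[CH:9]=[C:7](C)C>>COC[C@@H:9]1[O:1][N:2]=[N:6][C:7]1(C)C`

`[N-:6]=[N+:2]=[O:1].C[C:7](C)=[CH:9][N+](=O)[O-]>>C[C:7]1(C)[N:6]=[N:2][O:1][C@@H:9]1[N+](=O)[O-]`

As drawn, from left to right, either reaction is a 1,3-dipolar cycloaddition of nitrous oxide to an alkene.

The single change between the two structures lies on C9: the methoxymethyl member carries a methoxymethyl group there, the nitro member a nitro group. Either group stands directly on C9, one of the two alkene carbons and an atom that receives a new bond in the cycloaddition. In the methoxymethyl member, C9 is joined to a methylene carbon, which bears the methoxy oxygen; in the nitro member, C9 is joined to the nitro nitrogen, which bears two oxygens. Everything else is common to both reactions. The partner is nitrous oxide, a three-atom chain of N6, N2 and O1 with a formal negative charge on N6 and a formal positive charge on N2. The alkene carbon C7 carries two methyl groups, and C9 carries one hydrogen besides the varied group. Two bonds form, O1-C9 and N6-C7. No bond is drawn as breaking: O1-N2 drops to a single bond, and C9-C7 drops to a single bond. Each product is a five-membered ring of O1, N2, N6, C7 and C9, with a double bond between N2 and N6, the two methyl groups on C7, and the methoxymethyl or nitro group on C9, next to O1.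

At 1.0 kcal/mol or less a gap counts as too close to call; each structure is the one optimised at B3LYP-D3(BJ)/def2-SVP, whatever the level of its energy; the kind of energy and the medium stay the same throughout: electronic energy, in the gas phase; the zero of both barriers is the separated molecules. At B3LYP-D3(BJ)/def2-SVP, the methoxymethyl member has a barrier of 23.5 kcal/mol and the nitro member one of 29.1 kcal/mol; the gap is 5.6 kcal/mol, and the lower barrier is the methoxymethyl member's. For the methoxymethyl member the barrier at B3LYP-D3(BJ)/def2-TZVP is 27.5 kcal/mol, for the nitro member it is 32.6 kcal/mol; the methoxymethyl member's is the lower by 5.1 kcal/mol. With the change of level the methoxymethyl member's barrier moves by +4.0 kcal/mol and the nitro member's by +3.5 kcal/mol; the gap between the two, counted as the nitro member's barrier less the methoxymethyl member's, changes from +5.6 kcal/mol to +5.1 kcal/mol, by 0.5 kcal/mol. Across 214 counted pairs of 201 reactions in this class, 3.3 kcal/mol is the median size of a barrier's move and 0.2 kcal/mol that of a gap's; eight of ten gaps move by 0.5 kcal/mol or less; the order that is called at B3LYP-D3(BJ)/def2-SVP, in 120 pairs, stands at B3LYP-D3(BJ)/def2-TZVP in 111, is turned round in none and is too close to call in 9; this pair is one of those counted. For a further pair of this class, the gap at B3LYP-D3(BJ)/def2-SVP carries over to B3LYP-D3(BJ)/def2-TZVP as it is, within 0.5 kcal/mol in eight cases of ten; a single barrier is another matter: its median move, 3.3 kcal/mol, is at least twice the gap's, 0.2 kcal/mol; what is counted is what the change of level does to a pair's gap, not the error of either level. With 0.5 kcal/mol, the move of this pair's gap lies within the allowance of 0.5 kcal/mol; the methoxymethyl member has the lower barrier at B3LYP-D3(BJ)/def2-SVP and at B3LYP-D3(BJ)/def2-TZVP alike: the order holds.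

How often such an estimate holds was counted on some computed cases of the class; for further cases it may hold less often.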